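`C[Si](C)(C)C[CH2:6][CH2:4][O:3][C:1](C)=[O:7]`

The ring in which the bonds of this step change has six atoms at the saddle point, taken in turn H6, C6, C4, O3, C1 and O7, and the step as drawn is `C[Si](C)(C)C[CH2:6][CH2:4][O:3][C:1](C)=[O:7]>>C[C:1]([OH:7])=[O:3].C[Si](C)(C)C[CH:6]=[CH2:4]`. The step drawn here, read from left to right, is an ester pyrolysis (syn elimination of an acid from a carboxylic or carbonic ester). The reactant is the acetate ester of a three-carbon chain that ends in a trimethylsilyl group. C1 is the carbonyl carbon of the acetyl part: it bears a methyl group, a double bond to O7 and a single bond to O3. O3 is the ester oxygen and links C1 to C4. C4 is a methylene carbon with two hydrogens, bonded to O3 and to C6. C6 is the next methylene carbon along the chain; besides H6 it bears a second hydrogen and a trimethylsilylmethyl group, whose methylene carbon joins it to the silicon. Silicon and its three methyl groups stand outside the ring of the saddle point. The H6-C6 bond breaks, the C4-O3 bond breaks, and the H6-O7 bond forms. The C6-C4 bond rises to a double bond. The O3-C1 bond rises to a double bond, and the C1-O7 bond drops to a single bond. The C4-O3 bond is the only link between the acetyl part and the chain as drawn, so its loss leaves two molecules. Acetic acid, `C[C:1](=[O:3])[OH:7]`, now has the former H6 on O7 and a double bond from C1 to O3, and allyltrimethylsilane, `[CH2:4]=[CH:6]C[Si](C)(C)C`, has its new double bond between C6, which bears one hydrogen and the trimethylsilylmethyl group, and C4, a methylene end. Counted from the reactant at its lowest located minimum; in this class one molecule passes through the saddle point; all at B3LYP-D3(BJ)/def2-SVP in the gas phase, the geometries and harmonic frequencies too. Zero-point energy is what a molecule's vibrations keep at absolute zero; a barrier takes in its change from starting point to saddle point. A correction of -5.1 kcal/mol leads from 48.9 kcal/mol in electronic energy to 43.8 kcal/mol with zero-point energy. 208 reactions counted for the class: a median correction of -4.7 kcal/mol, four in five between -5.1 kcal/mol and -4.2 kcal/mol. Taking 4.7 kcal/mol off the electronic barrier of each of these reactions gave the one with zero-point energy to within 0.5 kcal/mol in at least four cases in five: the margin to keep. What the median correction gives here, 44.2 kcal/mol, misses the computed 43.8 kcal/mol by 0.4 kcal/mol: inside the margin.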